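The molecule on the left is `C[C:8]#[N+:2][N-:9]/[CH:4]=[C:7](/C1CCC1)[CH3:1]`: a methyl group stands on C8, and a cyclobutyl ring stands on C7, next to the methyl carbon C1. The molecule on the right is `C/[CH:8]=[N:2]/[N:9]=[CH:4]\[C:7](C1CCC1)=[CH2:1]`. As drawn, from left to right, this step is a [1,6] shift of hydrogen from a methyl group, cis to the dipole on the far carbon of the vinyl group, to the nitrile carbon of an N-vinyl nitrile imine, giving an azine. This shift is one of two rival steps of this nitrile imine, and this calculation does not show it to beat the other, ring closure to a 4H-pyrazole.

Each side is one molecule, and the two are isomers. Counted along the chain, C1, C7, C4, N9, N2 and C8 are six atoms, with C1 and C8 at its two ends. As drawn on the left, the chain carries two formal charges, plus on N2 and minus on N9. On the right, no atom carries a formal charge. The new bond on the product side is H1-C8, and with it the nitrile carbon C8 bears both its methyl group and a hydrogen. The bond that is gone is H1-C1, and C1 is left as a methylene end with two hydrogens. C1-C7 rises to a double bond, and C7-C4 drops to a single bond. C4-N9 rises to a double bond. N2-C8 is drawn triple on the left and double on the right.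

In this class one molecule becomes another; each reaction energy is the difference between the reactant and the product, each at its lowest located minimum: what the product side has, less what the reactant side has; the geometries, the harmonic frequencies and the energies all come from one level, B3LYP-D3(BJ)/def2-SVP in the gas phase; the free energies refer to 298.15 K and to ideal gases at 1 atm each; by the entropy term is meant minus the temperature times the step's change of entropy: plus where entropy falls, minus where it rises. In electronic energy the reaction energy is -18.8 kcal/mol, in free energy -16.8 kcal/mol: this step's correction comes to +2.0 kcal/mol. The entropy term alone comes to +1.8 kcal/mol: as many molecules leave as entered, and what changes is mostly vibration; what is left of the correction, +0.2 kcal/mol, is zero-point energy and thermal enthalpy. Leaving the class aside and counting all 17,607 computed steps in which one molecule becomes another, none larger than 26 non-hydrogen atoms, the corrections have their median at +0.1 kcal/mol; -1.6 kcal/mol to +3.1 kcal/mol holds four in five; a step of an unknown class can go by the rule by the count of molecules: its electronic reaction energy alone, with a margin of 3.0 kcal/mol. Narrowed to this class (99 counted steps) the median correction is +1.4 kcal/mol and four in five fall between +0.6 kcal/mol and +2.5 kcal/mol; this step's own correction lies inside that range. The reaction energy in free energy of a further step of this class is estimated as its electronic reaction energy plus 1.4 kcal/mol, the margin being 1.1 kcal/mol, the greatest distance from the median inside that range; at least four in five of the counted steps lie within it; neither margin says how accurate a reaction energy is at this level: each measures the spread of the correction; a class whose margin is over half of its median (1.1 kcal/mol on 1.4 kcal/mol) settles the correction's sign in four cases of five and leaves its size between +0.6 kcal/mol and +2.5 kcal/mol: the sign carries over, the amount does not. On this step the rule by the count of molecules adds nothing: -18.8 kcal/mol against -16.8 kcal/mol computed, 2.0 kcal/mol apart, inside the count's margin of 3.0 kcal/mol. The class's rule, worked likewise: -18.8 kcal/mol plus 1.4 kcal/mol gives -17.4 kcal/mol, and that lies 0.6 kcal/mol from the computed -16.8 kcal/mol, inside the class's margin of 1.1 kcal/mol; of the two the class's rule lands nearer.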